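One bond has to be broken in `CC(C)(C)O[C@@:9]1(C)[C:2](C)=[CH:7][C:3]1=O>>CC(C)(C)O/[C:9](C)=[C:2](/C)[CH:7]=[C:3]=O`: C3-C9. No new bond forms between atoms that were apart. The reactant `CC(C)(C)O[C@@:9]1(C)[C:2](C)=[CH:7][C:3]1=O` is drawn with a four-membered ring. Its ring atoms are C9, C2, C7 and C3, each bonded to the next, and C3 is also bonded to C9. C9 carries a methyl group and a tert-butoxy group, C2 carries a methyl group and is double-bonded to C7, C7 carries one hydrogen, and C3 is the ketone carbon. With C3-C9 gone, the ring is open and the four carbons form a chain. The drawing then needs three further changes. C3-C7 rises to a double bond, so C3 ends with double bonds to C7 and to oxygen. C2-C9 rises to a double bond. C7-C2 drops to a single bond. The product `CC(C)(C)O/[C:9](C)=[C:2](/C)[CH:7]=[C:3]=O` has C7 between C2 and the ketene carbon C3. The tert-butoxy group and both methyl groups keep their carbons on both sides of the drawing. C9 is a stereocentre in the reactant and a double-bond carbon in the product.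

The step drawn here, read from left to right, is an electrocyclic ring opening of a cyclobutenone to a vinylketene.

Two conventions are needed for the numbers. Barriers are counted from the minimum at the reactant end of the path; unless something else is named they are given in electronic energy, in the gas phase, at B3LYP-D3(BJ)/def2-SVP. Further, by bond order is meant the Wiberg bond order in the IAO basis, by charge the IAO charge.

Look at C3-C9 on the path. At 23% of the stretch of the path in which the bonds change the electronic energy at B3LYP-D3(BJ)/def2-SVP in the gas phase is 20.1 kcal/mol above the minimum at the reactant end of the path, with C3-C9 at 1.83 Å (bond order 0.71). At which point is C3-C9 midway through its change? C3-C9 reaches half of its change at 47% of the stretch of the path in which the bonds change. Where does the transition state lie? The transition state comes at 53% of that stretch. How far has the bond change come there? Judged by how far the bond change has come at the transition state, 59% (under 40% early, over 60% late), the transition state is central; the per cent of the stretch says where it lies on the way, which is another measure. The path has a single stage.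

How high is the climb to that transition state? The calculation puts it at a barrier of 29.0 kcal/mol at B3LYP-D3(BJ)/def2-SVP in the gas phase, in electronic energy, above the minimum at the reactant end of the path. Beside it stands a barrier of 32.5 kcal/mol at ωB97M-V/def2-TZVP//B3LYP-D3(BJ)/def2-SVP in the gas phase, in electronic energy, above the minimum at the reactant end of the path.

Now look at C3-C9 once more. At 99% of the stretch of the path in which the bonds change the electronic energy at B3LYP-D3(BJ)/def2-SVP in the gas phase is 18.4 kcal/mol above the minimum at the reactant end of the path, with C3-C9 at 2.51 Å (bond order 0.10). The point at 99% of that stretch is not the path's end: its energy stands 28.6 kcal/mol above the minimum at the product end of the path. The step comes out with a -10.2 kcal/mol reaction energy at B3LYP-D3(BJ)/def2-SVP in the gas phase, in electronic energy, between the minima at the two ends of the path.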